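We start from the ring of five reacting atoms at the saddle point, and we put the whole step on the board beside it: `Clc1ccccc1[N:6]=[N+:3]=[N-:7].C[C:2]#[CH:5]>>C[c:2]1[n:6](-c2ccccc2Cl)[n:3][n:7][cH:5]1`. The step drawn here, read from left to right, is a 1,3-dipolar cycloaddition of an azide to an alkyne.

Let us read the structures slowly. In the azide, N6 carries the chlorophenyl ring, and N3 stands between N6 and N7. The chlorine is on the ring carbon next to the one that bears N6. In the alkyne, C2 carries the methyl group and C5 carries the hydrogen. Two bonds form, N6-C2 and N7-C5. In the product, then, the methyl-bearing carbon is bonded to the nitrogen with the chlorophenyl ring.

We work with one set of geometries: the saddle point and the minima on both sides are optimised at B3LYP-D3(BJ)/def2-SVP, and each other level is a single point on those geometries. How high is the barrier at the level of the geometry? What do the two other levels give on these structures? And by how much does each of those values differ from the barrier at the level of the geometry?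

Here the level is B3LYP-D3(BJ)/def2-SVP in the gas phase, energies are told in electronic energy and a barrier is measured from the separated molecules, save where something else is named. For the molecules on our board, the calculation gives a barrier of 13.3 kcal/mol at B3LYP-D3(BJ)/def2-SVP in the gas phase, in electronic energy, above the separated molecules. A single point on those structures gives a barrier of 13.3 kcal/mol at PBE0-D3(BJ)/def2-SVP//B3LYP-D3(BJ)/def2-SVP in the gas phase, in electronic energy, above the separated molecules. The third entry on the board is a barrier of 20.2 kcal/mol at ωB97X-D/def2-TZVP//B3LYP-D3(BJ)/def2-SVP in the gas phase, in electronic energy, above the separated molecules.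

Now we turn to the two sides of the step, the azide and the alkyne against the product. At the level of the geometry, the step comes with a reaction energy of -71.0 kcal/mol at B3LYP-D3(BJ)/def2-SVP in the gas phase, in electronic energy, between the separate, relaxed molecules of the two sides. The second entry here is a reaction energy of -79.8 kcal/mol at PBE0-D3(BJ)/def2-SVP//B3LYP-D3(BJ)/def2-SVP in the gas phase, in electronic energy, between the separate, relaxed molecules of the two sides. The third is a reaction energy of -71.8 kcal/mol at ωB97X-D/def2-TZVP//B3LYP-D3(BJ)/def2-SVP in the gas phase, in electronic energy, between the separate, relaxed molecules of the two sides.

Back to the barrier, with each single point set against the level of the geometry, in the same order. For the second level, in electronic energy in the gas phase, the change from B3LYP-D3(BJ)/def2-SVP to PBE0-D3(BJ)/def2-SVP//B3LYP-D3(BJ)/def2-SVP moves the barrier, counted from the separated molecules, by 0.0 kcal/mol: the two values count as about the same. For the third level, in electronic energy in the gas phase, the change from B3LYP-D3(BJ)/def2-SVP to ωB97X-D/def2-TZVP//B3LYP-D3(BJ)/def2-SVP raises the barrier, counted from the separated molecules, by 6.9 kcal/mol.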